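Which bonds have to be made and which broken, by atom label, is the question to put to this drawing: `Clc1c[n:8][c:4]([N:5]=[N+:9]=[N-:6])s1>>Clc1c[n:8]2[n:6][n:9][n:5][c:4]2s1`. The step drawn here, read from left to right, is an azide-tetrazole ring closure.

N8-N6 is the one new bond, and no pair of atoms comes apart. On the left stands a five-membered thiazole ring with chlorine on the carbon next to sulfur and an open azide chain on C4, running from N5 through N9 to N6. C4 is also bonded to N8 and the ring sulfur, and N8 carries no substituent. N9 bears the formal positive charge and N6, the chain end, the formal negative charge. On the right stands a two-ring molecule with no formal charges: N8, N6, N9, N5 and C4 make a five-membered ring that shares C4-N8 with the thiazole ring. Written with localised double bonds, C4-N5 rises to a double bond, and C4-N8 and N5-N9 each drop to a single bond.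

A reaction energy is the difference between the reactant and the product, each at its lowest located minimum; the comparison is of electronic energies in the gas phase; only the level of the energy changes: the geometries are those of B3LYP-D3(BJ)/def2-SVP. This step's reaction energy reads 8.1 kcal/mol at B3LYP/def2-SVP and 7.2 kcal/mol at B3LYP-D3(BJ)/def2-SVP; the shift is -0.9 kcal/mol. Among the 401 steps counted for this class, the shift has a median of -0.8 kcal/mol, eight of ten from -1.2 kcal/mol to -0.3 kcal/mol; this step is among those counted and lies inside that span. As to a further step of the class, its reaction energy at B3LYP/def2-SVP less 0.8 kcal/mol stands for the one at B3LYP-D3(BJ)/def2-SVP, usually to within 0.5 kcal/mol (how far the span above reaches from its median); the margin is on the shift between the two levels alone, not on how accurate either level is. Applied to this step, the rule turns 8.1 kcal/mol into 7.3 kcal/mol (less 0.8 kcal/mol); at B3LYP-D3(BJ)/def2-SVP the calculation gives 7.2 kcal/mol, a gap of 0.1 kcal/mol, inside the margin.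

How often such an estimate holds was counted on some computed cases of the class; for further cases it may hold less often.

B3LYP-D3(BJ)/def2-SVP puts this step's reaction energy too high: on the same geometries ωB97M-V/def2-TZVP gives +0.1 kcal/mol.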